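The bonds to be made in `CC[C:2]#[N+:9][S-:4].CS[CH:6]=[CH2:7]>>CC[C:2]1=[N:9][S:4][CH2:7][C@@H:6]1SC` are C2-C6 and S4-C7. On the left, C2 carries the ethyl group and is tied by a triple bond to N9, which bears the formal positive charge, while S4 at the end of the chain bears the formal negative charge. The other molecule offers a double bond between C6, which holds the methylthio group, and the methylene end C7. No bond is drawn as broken outright. C6-C7 drops to a single bond, and C2-N9 is drawn triple on the left and double on the right. In the product, C2, N9, S4, C7 and C6 make up a five-membered ring, and neither N9 nor S4 carries a formal charge.

As drawn, from left to right, this step is a 1,3-dipolar cycloaddition of a nitrile sulfide to an alkene.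

The drawn structures name the atoms and the bonds, and they carry no energy. How high is the barrier, how much energy separates the two sides, and how far do those numbers differ from one level of theory to the next? The saddle point and the minima on both sides were optimised at B3LYP-D3(BJ)/def2-SVP, and every other level here is a single point on those geometries. For the energies, barriers are counted from the separated molecules; unless something else is named they are given in electronic energy, in the gas phase, at B3LYP-D3(BJ)/def2-SVP. The calculation finds a 5.1 kcal/mol barrier in electronic energy above the separated molecules at B3LYP-D3(BJ)/def2-SVP in the gas phase. The step as a whole comes with a -44.4 kcal/mol reaction energy in electronic energy between the separate, relaxed molecules of the two sides at B3LYP-D3(BJ)/def2-SVP in the gas phase.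

Basis sets are the first thing to vary. What does B3LYP-D3(BJ)/6-31G(d) make of the same structures? Its single point returns a 5.8 kcal/mol barrier in electronic energy above the separated molecules at B3LYP-D3(BJ)/6-31G(d)//B3LYP-D3(BJ)/def2-SVP in the gas phase. For the two sides it returns a -44.7 kcal/mol reaction energy in electronic energy between the separate, relaxed molecules of the two sides at B3LYP-D3(BJ)/6-31G(d)//B3LYP-D3(BJ)/def2-SVP in the gas phase. Set against B3LYP-D3(BJ)/def2-SVP, B3LYP-D3(BJ)/6-31G(d)//B3LYP-D3(BJ)/def2-SVP moves the barrier, counted from the separated molecules, by 0.7 kcal/mol, which counts as about the same, both in electronic energy in the gas phase.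

The next basis set, on the same geometries once more, shows an 8.5 kcal/mol barrier in electronic energy above the separated molecules at B3LYP-D3(BJ)/def2-TZVP//B3LYP-D3(BJ)/def2-SVP in the gas phase. The two sides stand at a -39.9 kcal/mol reaction energy in electronic energy between the separate, relaxed molecules of the two sides at B3LYP-D3(BJ)/def2-TZVP//B3LYP-D3(BJ)/def2-SVP in the gas phase. Set against B3LYP-D3(BJ)/def2-SVP, B3LYP-D3(BJ)/def2-TZVP//B3LYP-D3(BJ)/def2-SVP raises the barrier, counted from the separated molecules, by 3.4 kcal/mol, both in electronic energy in the gas phase.

Two levels remain, each with a functional of its own, and the questions stay the same: how high, and how far from the level of the geometry? The first of them supplies, as a single point, a 12.1 kcal/mol barrier in electronic energy above the separated molecules at M06-2X/def2-TZVP//B3LYP-D3(BJ)/def2-SVP in the gas phase. For the step as a whole there is a -44.0 kcal/mol reaction energy in electronic energy between the separate, relaxed molecules of the two sides at M06-2X/def2-TZVP//B3LYP-D3(BJ)/def2-SVP in the gas phase. Set against B3LYP-D3(BJ)/def2-SVP, M06-2X/def2-TZVP//B3LYP-D3(BJ)/def2-SVP raises the barrier, counted from the separated molecules, by 7.0 kcal/mol, both in electronic energy in the gas phase.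

The second, on the same structures, returns a 13.0 kcal/mol barrier in electronic energy above the separated molecules at ωB97X-D/def2-TZVP//B3LYP-D3(BJ)/def2-SVP in the gas phase. The two sides come out with a -46.0 kcal/mol reaction energy in electronic energy between the separate, relaxed molecules of the two sides at ωB97X-D/def2-TZVP//B3LYP-D3(BJ)/def2-SVP in the gas phase. Set against B3LYP-D3(BJ)/def2-SVP, ωB97X-D/def2-TZVP//B3LYP-D3(BJ)/def2-SVP raises the barrier, counted from the separated molecules, by 7.9 kcal/mol, both in electronic energy in the gas phase.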